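The forecaster saw the drawn structures and the bonds that change, and it saw no number from any calculation. The reaction as drawn is `c1(ccccc1)COc1cccc(c1)-c1nn2c[c:1]([CH2:4])nc2cc1.C(#N)[CH:8]=[CH2:3]>>[CH:8]([CH2:3][CH2:4][c:1]1nc2ccc(nn2c1)-c1cccc(c1)OCc1ccccc1)C#N`. The substrate carries the methylene radical centre C4 on the ring carbon C1. The acrylonitrile has its cyano group on C8 and its terminal carbon at C3. One bond forms, C4-C3, and C3-C8 turns into a single bond, which leaves the radical centre of the product at C8.

The drawing shows an addition of a carbon radical to an alkene that bears an acceptor group.

The forecaster reasoned that the radical at C4 would resemble a benzyl radical, with its spin spread into the fused ring system. It reasoned that attack at C3 would give a radical at C8 stabilised by the cyano group. The new sigma bond should outweigh the lost pi bond, but the delocalisation lost at C4 should be only partly recovered at C8. The forecaster expected a moderately exothermic step. A stabilised radical should face a genuine barrier, because its delocalisation would have to be given up early. Polar donation into the alkene should help, but the forecaster judged that help to be modest. It thought the electron-poor ring system would make the radical less nucleophilic than a plain benzyl radical. A cost in vibrational entropy should come on top of the electronic barrier, because the transition state would be tighter than the two partners in contact. The forecaster expected a forming C4-C3 bond typical of such additions, because the step should be moderately exothermic and the radical stabilised.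

The zero is the complex of the two partners, with gas-phase free energy (Grimme's treatment of low modes, at 298 K and 1 atm). A neural network potential named OrbMol v2 produced both geometries and energies.

The transition state stands at an 11.6 kcal/mol barrier, and the blind guess of 12.0 kcal/mol for the barrier proved 0.4 kcal/mol too high. The step as a whole comes to a -13.6 kcal/mol reaction energy, from one end of the path to the other. A single conformer and arrangement of the partners was followed, and a lower one may exist.

The distances come next. The alkene bond of the acrylonitrile appears as C3-C8 at 1.33 Å at the start of the path, C3-C8 at 1.36 Å in the transition structure and C3-C8 at 1.49 Å at the path's product end. The bond between the methylene carbon and the ring appears as C4-C1 at 1.40 Å at the path's start, C4-C1 at 1.42 Å at the saddle point and C4-C1 at 1.49 Å at the product end of the path. The new bond of the product appears as C4-C3 at 1.55 Å at the path's product end. The calculated saddle point has C4-C3 measuring 2.20 Å in the transition structure, and the guess of 2.30 Å for C4-C3 ended up 0.10 Å too long. The potential aims to copy ωB97M-V with def2-TZVPD.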